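Two bonds have to be made and two broken in `O=[S:9]1CCCC1.CC(C)[C:1](=[O:3])[O:4][OH:7]>>O=[S:9]1(=[O:7])CCCC1.CC(C)[C:1]([OH:3])=[O:4]`: S9-O7 and H7-O3 form, while O7-H7 and O7-O4 break. The drawing shows where the atoms end up. O7 leaves the peracid and becomes the second oxygen on S9, the sulfur of the five-membered ring. H7 ends up on O3. At the carboxyl carbon, C1-O3 drops to a single bond and O4-C1 rises to a double bond.

As drawn, from left to right, this step is an oxidation of a sulfoxide to a sulfone by a peracid. The barrier is computed for the neutral sulfoxide and the neutral peracid in the gas phase, so it gives no rate, and this step alone does not show how a sulfoxide compares with its sulfide.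

The saddle point and the minima on both sides were optimised at B3LYP-D3(BJ)/def2-SVP in the gas phase, and every other level here is a single point on those structures. How high is the barrier at each level, and how far apart do the numbers lie? The setting, unless another is named: electronic energy, B3LYP-D3(BJ)/def2-SVP, the gas phase, with a barrier measured from the complex of the two partners. For the level of the geometry itself, the calculation yields a barrier of 13.9 kcal/mol above the complex of the two partners, in electronic energy at B3LYP-D3(BJ)/def2-SVP in the gas phase. The first single point keeps the basis set of the geometry and leaves out the dispersion term. It gives a barrier of 13.7 kcal/mol above the complex of the two partners, in electronic energy at B3LYP/def2-SVP//B3LYP-D3(BJ)/def2-SVP in the gas phase. The second single point also leaves out the dispersion term and uses another basis set. Here the step has a barrier of 11.7 kcal/mol above the complex of the two partners, in electronic energy at B3LYP/6-31G(d)//B3LYP-D3(BJ)/def2-SVP in the gas phase.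

What of the two ends of the path? The level of the geometry yields a reaction energy that comes to -60.9 kcal/mol between the minima at the two ends of the path, in electronic energy at B3LYP-D3(BJ)/def2-SVP in the gas phase. The first single point gives a reaction energy that comes to -59.9 kcal/mol between the minima at the two ends of the path, in electronic energy at B3LYP/def2-SVP//B3LYP-D3(BJ)/def2-SVP in the gas phase. The second single point gives a reaction energy that comes to -60.9 kcal/mol between the minima at the two ends of the path, in electronic energy at B3LYP/6-31G(d)//B3LYP-D3(BJ)/def2-SVP in the gas phase.

Next come the shifts of the barrier against the level of the geometry, in the same order. At B3LYP-D3(BJ)/def2-SVP, in electronic energy, the D3(BJ) dispersion term moves the barrier, counted from the complex of the two partners, by 0.2 kcal/mol: the two values count as about the same. The second single point remains. With B3LYP-D3(BJ)/def2-SVP as the reference, B3LYP/6-31G(d)//B3LYP-D3(BJ)/def2-SVP gives a barrier, counted from the complex of the two partners, that is 2.2 kcal/mol lower, in electronic energy in the gas phase. Outside that comparison, ωB97M-V/def2-TZVP, which benchmarks usually find more accurate, gives this step a reaction energy of -76.0 kcal/mol on the same geometries.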